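Look at `[H]/N=C/C(=C)N(N)N` the way the forecaster did, with nothing but the drawing in front of you. The forecaster thought at once of a hydrogen moving inside one molecule. Here is the step with its labels: `[H]/N=C/[C:3](=[CH2:9])[N:5](N)[NH2:2]>>[H]/N=C/[C-:3]([CH3:9])[N+:5](=[NH2+])[NH-:2]`. H2 leaves N2, and it ends up on the methylene carbon C9. Count the atoms with me: H2, N2, N5, C3, C9. That makes a ring of five atoms at the transition state.

What did the forecaster make of that ring? The forecaster reasoned that such a ring would bend the path of the hydrogen away from a straight line, and that this would cost energy. Then it looked at the product, `[H]/N=C/[C-:3]([CH3:9])[N+:5]([NH-:2])=[NH2+]`, with its formal charges on C3, on N5, on N2 and on the other nitrogen. The forecaster judged that so much separated charge would be costly with no surroundings to screen it. It thought that the carbon would take the hydrogen unwillingly, and that the nitrogen would give it up unwillingly. From there the forecaster concluded that the barrier should be high. The forecaster argued that a step with so costly a product should have a late transition state. The new bond to carbon was expected to be fairly short there, and the old bond to nitrogen was expected to be clearly stretched.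

Now we turn to the calculation, and geometry comes first. Where does H2 start, and where does it finish? The calculation gives an N2-H2 distance of 1.03 Å at the reactant end of the path, and it gives a C9-H2 distance of 1.10 Å at the product end of the path. These two lengths are your reference points for the saddle point. How close is H2 to the carbon there? The calculation gives a C9-H2 distance of 1.47 Å at the transition state. On this length, the forecast of 1.32 Å for C9-H2 came out 0.15 Å too short, which counts as a hit. And how much distance lies between H2 and the nitrogen? The calculation gives an N2-H2 distance of 1.31 Å. On this second length, the forecast of 1.42 Å for N2-H2 came out 0.11 Å too long, which counts as a hit. The saddle point has a single imaginary frequency of 1660i cm-1, and in that motion N2-H2 makes up 52% of the stretching of the two forming and breaking bonds in the imaginary mode.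

How high is the climb? A word on conventions before any energy: the level is ωB97M-V/def2-TZVP//B3LYP-D3(BJ)/def2-SVP in the gas phase and the energies are given in electronic energy, unless something else is named; a barrier is counted from the minimum at the reactant end of the path. Three methods were tried on the same structures, and keeping the structures of the saddle point and of the minima on both sides as B3LYP-D3(BJ)/def2-SVP gave them, the barrier in electronic energy above the minimum at the reactant end of the path in the gas phase is 30.7 kcal/mol at B3LYP-D3(BJ)/def2-SVP, 37.1 kcal/mol at M06-2X/def2-TZVP and 36.8 kcal/mol at ωB97M-V/def2-TZVP. The value for you to keep in mind is what the calculation gives as a 36.8 kcal/mol barrier in electronic energy above the minimum at the reactant end of the path at ωB97M-V/def2-TZVP//B3LYP-D3(BJ)/def2-SVP in the gas phase. On the barrier, the blind forecast of 56.0 kcal/mol for the barrier in electronic energy above the minimum at the reactant end of the path at ωB97M-V/def2-TZVP//B3LYP-D3(BJ)/def2-SVP in the gas phase came out 19.2 kcal/mol too high.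

One question is left: where on the way from reactant to product does the saddle point stand? For that you need bond orders, and by bond order is meant the Wiberg bond order in the IAO basis, by charge the IAO charge, at B3LYP-D3(BJ)/def2-SVP. The calculation gives a bond order of 0.43 for C9-H2 at the transition state and a bond order of 0.49 for N2-H2. Turned into progress, C9-H2 has covered 45% of the way to its product bond order, and N2-H2 has covered 47% of the way to its product bond order. On the position of the saddle point, the blind forecast that the transition state would be late does not hold: this is a central transition state.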